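A: The bonds to account for in `N#Cc1ccc([C@@:1]2(c3ccccc3)[CH2:6][C:9](=O)[O:7]2)cc1>>N#Cc1ccc([C:1](c2ccccc2)=[CH2:6])cc1.O=[C:9]=[O:7]` are four, and all of them are ring bonds. C6-C9 breaks and C1-O7 breaks. C6-C1 rises to a double bond, and O7-C9 rises to a double bond.

B: So nothing gets made between atoms that start apart?

A: Right. Each pair that ends doubly bonded is joined by a single bond in the reactant.

B: Walk me round the ring as drawn.

A: The reactant carries a four-membered lactone ring. Going round it, C1 is joined to C6, C6 to C9, C9 to O7, and O7 back to C1. C9 also bears an unlabelled carbonyl oxygen, which stays on C9.

B: What hangs on C1 and C6?

A: C1 carries a phenyl group and a second phenyl ring with a cyano group para to the point of attachment, so C1 is a stereocentre in the reactant. C6 is a methylene group with two hydrogens.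

B: And what comes out of the ring?

A: C9 departs with both its oxygens, O7 and the carbonyl oxygen, as carbon dioxide, `O=C=O`. The other product, `[CH2:6]=[C:1](c1ccccc1)c1ccc(C#N)cc1`, keeps C1 and C6 as its alkene carbons, with a methylene end at C6 and both aryl groups at C1, and the stereocentre is gone. The cyano group takes no part in any bond change.

B: So one molecule gives two, with C1 and C6 in one and C9 and O7 in the other?

A: Yes, and neither product keeps a lactone ring.

B: How high is the barrier for this step?

A: No structure was relaxed in a solvent: each number there rests on single points at the gas-phase geometries and is set against the gas phase; energies are electronic, at B3LYP-D3(BJ)/def2-SVP, the barrier counted from the minimum at the reactant end of the path; 0.5 kcal/mol or less counts as about the same. The calculation gives the step a barrier of 28.3 kcal/mol in the gas phase.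

B: In acetonitrile the conductor-like model lowers the barrier by 5.9 kcal/mol and SMD lowers it by 4.9 kcal/mol.

A: In toluene the conductor-like model lowers the barrier by 3.0 kcal/mol and SMD lowers it by 2.4 kcal/mol.

B: In the conductor-like model the barrier comes out 2.9 kcal/mol lower in acetonitrile than in toluene.

A: The charges are IAO charges.

B: The labelled atoms are C1, C6, C9 and O7, the ring atoms of the lactone as drawn, and at them C6-C9 breaks, C1-O7 breaks, C6-C1 rises to a double bond and O7-C9 rises to a double bond.

A: At the transition state the labelled atoms bear 0.22 e more charge, signs aside, than at the reactant end of the path. In every 100 steps computed alike whose labelled atoms bear over 0.10 e more charge, signs aside, at the transition state, acetonitrile in the conductor-like model lowers the barrier in 64, raises it in 16 and leaves it about the same in 20: this step belongs to the 64 with the lower barrier; in SMD acetonitrile lowers this step's barrier. With the geometries unchanged, a better level, ωB97M-V/def2-TZVP, gives this step a gas-phase barrier of 35.9 kcal/mol.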